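In `C[C:3](C)=[CH:1]CC#N` the double bond joins C3, which carries two methyl groups, to C1, which carries one hydrogen and a cyanomethyl group. In `C[C:3](C)=[CH:1]c1ccccc1` the same C1 carries one hydrogen and a phenyl ring. That group is the one change, and it sits directly on an atom that gains a bond. The partner in both reactions is `[CH:6]#[N+:8][S-:7]`, with C6 and S7 at the two ends of the chain through N8.

The reaction of the cyanomethyl member is drawn as `[CH:6]#[N+:8][S-:7].C[C:3](C)=[CH:1]CC#N>>C[C:3]1(C)[CH:6]=[N:8][S:7][C@@H:1]1CC#N`. C6-C3 forms, and S7-C1 forms. Each product holds a five-membered ring.

What should the change do to the barrier? The forecaster reasoned that a cyanomethyl group would act on C1 only inductively and offer no conjugation with the double bond. It reasoned that the phenyl ring would be conjugated with the double bond, and it expected that conjugation to lower the energy of the alkene somewhat. It thought the ring should delocalize the partial charge and radical character developing at C1 in the transition state. It thought the ring should narrow the frontier orbital gap with the dipole as well. The forecaster judged that stabilization of the transition state should outweigh stabilization of the reactant. It concluded that the phenyl member should have the lower barrier, and it guessed a figure for the gap.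

What follows is electronic energy at ωB97M-V/def2-TZVP on geometries from B3LYP-D3(BJ)/def2-SVP in the gas phase wherever nothing else is named, with each barrier counted from the separated molecules. The blind forecast that the phenyl member would have the lower barrier does not hold: the barrier in electronic energy above the separated molecules at ωB97M-V/def2-TZVP//B3LYP-D3(BJ)/def2-SVP in the gas phase for the phenyl member, 12.0 kcal/mol, is higher than that for the cyanomethyl member, 10.6 kcal/mol. Across the pair, the barrier in electronic energy above the separated molecules at ωB97M-V/def2-TZVP//B3LYP-D3(BJ)/def2-SVP in the gas phase of the phenyl member lies 1.4 kcal/mol above that of the cyanomethyl member. As for the size of the gap, the blind forecast of 2.0 kcal/mol for the gap by which the phenyl member would lie below the other, both barriers taken in electronic energy above the separated molecules at ωB97M-V/def2-TZVP//B3LYP-D3(BJ)/def2-SVP in the gas phase, came out 3.4 kcal/mol too large.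

What do the two transition states look like? By bond order is meant the Wiberg bond order in the IAO basis, at B3LYP-D3(BJ)/def2-SVP. The group that was changed stands on C1. The bond to ask about is S7-C1, and then C6-C3. Bond by bond, the two members are about the same in the mean share of their change in bond order that the two forming bonds have made, the share of its change in bond order that C6-C3 has made and the share of its change in bond order that S7-C1 has made, all at the transition state. Along the path, the transition state is early in both members.

How evenly do the two new bonds develop? The synchronicity at the transition state of the phenyl member, 0.81, is smaller than that at the transition state of the cyanomethyl member, 0.91.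

Where does the step end? The cyanomethyl member arrives at `CC1(C)C=NS[C@@H]1CC#N` and the phenyl member at `CC1(C)C=NS[C@@H]1c1ccccc1`. The reaction energy in electronic energy between the separate, relaxed molecules of the two sides at ωB97M-V/def2-TZVP//B3LYP-D3(BJ)/def2-SVP in the gas phase for the cyanomethyl member, -52.1 kcal/mol, and that for the phenyl member, -51.5 kcal/mol, are about the same.

Two other barriers complete the comparison, and the barrier in electronic energy above the separated molecules at B3LYP-D3(BJ)/def2-SVP in the gas phase for the cyanomethyl member, 5.8 kcal/mol, and that for the phenyl member, 6.1 kcal/mol, are about the same.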